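Question: how does the imine `[H]/N=[CH:3]\C` react with the acid `[O:5]=[CH:9][OH:8]` to give `[H]/N=C(\C)OC=O` and `[H][H]`, how high is the barrier, and where on the path does the transition state lie?

Start with the groups around the reacting atoms. C3 is the imine carbon. It is doubly bonded to nitrogen and carries a methyl group and the hydrogen H3. In the acid, C9 bears one hydrogen, the carbonyl oxygen O5 and the hydroxyl oxygen O8, and O8 carries H8. With labels the step reads `[H]/N=[CH:3]\C.[OH:8][CH:9]=[O:5]>>[H]/N=[C:3](\C)[O:5][CH:9]=[O:8].[H][H]`. Two bonds form and two break. H8-H3 forms and gives the hydrogen molecule. C3-O5 forms and ties the acid to the imine carbon. C3-H3 breaks, and H8-O8 breaks. Within the acid, C9-O5 drops to a single bond and C9-O8 rises to a double bond. The reacting atoms C3, H3, H8, O8, C9 and O5 form a ring of six atoms at the transition state.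

What would one expect from the structures alone? The forecaster reasoned that both partners grip their hydrogens firmly, and it reasoned that the new bond from oxygen has to be made to a carbon already doubly bonded to nitrogen. The forecaster thought that nothing in the ring offers a stabilising spread of electrons, so the barrier should be very high. On timing, the forecaster argued that the rupture at C3 would have to go some way before the hydrogen molecule could close, so C3-H3 should change before H8-H3. The forecaster judged that making hydrogen in this way costs energy, so the transition state should look like the products and lie late. It expected one continuous passage over one transition state.

Now follow the path. Two conventions come before any number: the level is B3LYP-D3(BJ)/def2-SVP in the gas phase and the energies are given in electronic energy, unless something else is named; a barrier is counted from the complex of the two partners; by bond order is meant the Wiberg bond order in the IAO basis, by charge the IAO charge.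

Look at the reactant end of the stretch, at the two hydrogens and at the contact between O5 and C3: 4% into the stretch of the path in which the bonds change, the electronic energy at B3LYP-D3(BJ)/def2-SVP in the gas phase stands at 56.4 kcal/mol above the complex of the two partners; H8-H3 is 1.39 Å long (bond order 0.05), C3-O5 is 1.85 Å long (0.23), C3-H3 is 1.13 Å long (0.86), H8-O8 is 0.98 Å long (0.77).

Where is the top? The transition state lies at 35% of the stretch of the path in which the bonds change. The climb to it appears in the calculation as a barrier in electronic energy above the complex of the two partners at B3LYP-D3(BJ)/def2-SVP in the gas phase that comes to 81.5 kcal/mol. On the same geometries, a second level returns a barrier in electronic energy above the complex of the two partners at ωB97M-V/def2-TZVP//B3LYP-D3(BJ)/def2-SVP in the gas phase that comes to 85.7 kcal/mol. On the height, the blind forecast of 68.0 kcal/mol for the barrier in electronic energy above the complex of the two partners at B3LYP-D3(BJ)/def2-SVP in the gas phase was 13.5 kcal/mol too low. Concerning the place of the saddle point, the blind forecast that the transition state would be late does not hold: judged by how far the bond changes have come, the transition state is central.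

Beyond the top, the thing to watch is how the two hydrogens stand to each other and to their old partners C3 and O8: 48% into the stretch of the path in which the bonds change, the electronic energy at B3LYP-D3(BJ)/def2-SVP in the gas phase stands at 77.5 kcal/mol above the complex of the two partners; H8-H3 is 0.85 Å long (bond order 0.63), C3-O5 is 1.71 Å long (0.61), C3-H3 is 1.63 Å long (0.21), H8-O8 is 1.45 Å long (0.20).

Do the bonds change one by one? For the two bonds that break, along the path C3-H3 and H8-O8 change together. As to the sequence of rupture at carbon and closure of the hydrogen molecule, the blind forecast that C3-H3 would change before H8-H3 along the path has the numbers leaning in its favour: the bond orders put C3-H3 ahead, though not by enough on every measure for a firm call. The forecast that the path would run in one stage holds: the path has a single stage.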